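`C[C:5](=O)[O:2]/[CH:1]=[C:4](/Oc1ccccc1)[C:8](C)=[O:6]>>C[C:5](=O)[O:6]/[C:8](C)=[C:4](/Oc1ccccc1)[CH:1]=[O:2]`

`CC(C)C/[C:4](=[CH:1]/[O:2][C:5](C)=O)[C:8](C)=[O:6]>>CC(C)C/[C:4]([CH:1]=[O:2])=[C:8](\C)[O:6][C:5](C)=O`

Read from left to right, both reactions drawn here are of one class: each is a 1,5-shift of an acyl group between the two oxygens of an enol ester of a 1,3-dicarbonyl compound.

Both reactions start from the same core: an acetyl group on O2, with C5 as its carbonyl carbon; O2 on the enol carbon C1, which carries one hydrogen and a double bond to C4; and on C4 a methyl ketone, with C8 as its carbonyl carbon and O6 as its carbonyl oxygen. In the phenoxy member and in the isobutyl member alike, the new bond O6-C5 forms and O2-C5 breaks, and the acetyl group passes from one oxygen to the other. The double bonds shift along the chain: C4-C1 drops to a single bond, C8-C4 rises to a double bond, C1-O2 rises to a double bond, and O6-C8 drops to a single bond. The one group that differs stands on C4. In the phenoxy member it is a benzene ring joined to C4 through an oxygen atom; in the isobutyl member it is a branched alkyl chain joined to C4 through its methylene end. C4 belongs to neither the forming bond nor the breaking bond: it sits next to C1 and C8, the two carbons that hold O2 and O6. Each product is an aldehyde at C1, with O2 as its carbonyl oxygen, and an enol acetate at C8, which keeps its methyl group and now carries O6 with the acetyl group on it.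

No structure is optimised anew for the other kind of energy: geometries and harmonic frequencies are those of B3LYP-D3(BJ)/def2-SVP; a gap is called only where it is larger than 1.0 kcal/mol; both members' barriers are counted from the reactant at its lowest located minimum; the numbers compared are barriers at B3LYP-D3(BJ)/def2-SVP in the gas phase; for the free energies every molecule counts as an ideal gas at 1 atm and 298.15 K. The phenoxy member comes to a barrier of 14.6 kcal/mol in electronic energy, the isobutyl member to one of 16.6 kcal/mol: the two lie 2.0 kcal/mol apart, and the phenoxy member has the lower barrier. The phenoxy member's barrier stands at 14.9 kcal/mol and the isobutyl member's at 17.1 kcal/mol in free energy, a gap of 2.2 kcal/mol with the phenoxy member as the lower. Going from electronic energy to free energy, the barrier of the phenoxy member moves by +0.3 kcal/mol, that of the isobutyl member by +0.5 kcal/mol: the gap (the isobutyl member's barrier less the phenoxy member's) goes from +2.0 kcal/mol to +2.2 kcal/mol and so moves by 0.2 kcal/mol. Among 311 counted pairs that 235 reactions of the class form, a gap moves by 0.4 kcal/mol in the median where a barrier moves by 0.6 kcal/mol (sizes alone), and by 0.7 kcal/mol or less in eight pairs of ten; among the 175 pairs with a called gap in electronic energy the order is the same in free energy for 148, the other way round for none and too close to call for 27; this pair is one of those counted. For a further pair of this class, take the gap in electronic energy as the estimate of the gap in free energy, usually to within 0.7 kcal/mol; a barrier by itself moves by 0.6 kcal/mol in the median, more than a gap (0.4 kcal/mol) but less than twice as far; how true the harmonic treatment is lies outside these numbers. The gap of this pair moves by 0.2 kcal/mol, which lies within the 0.7 kcal/mol of eight in ten; the pair's order holds: the phenoxy member has the lower barrier in electronic energy and in free energy.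

How often such an estimate holds was counted on some computed cases of the class; for further cases it may hold less often.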